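What has to happen to the bonds in `C[Si](C)(C)O[C:3]1=[CH:7][CH2:4][O:6][C:5](=O)[CH2:9]1>>C[Si](C)(C)O[C:3]([CH:7]=[CH2:4])=[CH2:9].O=[C:5]=[O:6]`?

Two bonds have to break, C9-C5 and C4-O6. As drawn, from left to right, this step is a retro-hetero-Diels-Alder loss of carbon dioxide from a 3,6-dihydro-2-pyranone to a diene.

The reactant is a six-membered ring of five carbons and one oxygen, running C3, C7, C4, O6, C5, C9. C3 and C7 share the carbon-carbon double bond of the ring, and C3 also carries the oxygen of a trimethylsilyloxy group. C7 bears one hydrogen. C4 and C9 are methylene carbons, each with two hydrogens. C5 is a carbonyl carbon with no hydrogen, bonded to O6 and to a second oxygen outside the ring. No two atoms that were apart become bonded here; what gets made is double bonds between neighbours. C9-C3 rises to a double bond, and C7-C4 rises to a double bond. C3-C7 drops to a single bond. The product chain is the diene, with C9, C3, C7 and C4 in a row. O6-C5 rises to a double bond, and C5 leaves with its two oxygens as carbon dioxide.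

As its zero a barrier has the reactant at its lowest located minimum; the geometries are those optimised in the gas phase, and a solvent model enters by single-point energies on them; barriers are told in electronic energy, at B3LYP-D3(BJ)/def2-SVP. The barrier of this step is 23.7 kcal/mol in a conductor-like polarizable continuum model of acetonitrile, 24.9 kcal/mol in the SMD (solvation model based on density) continuum model of acetonitrile, and the shift is +1.2 kcal/mol. In the class as counted, 493 steps, eight of ten shifts lie from +0.3 kcal/mol to +1.1 kcal/mol, around a median of +0.7 kcal/mol; this step belongs to those counted and lies above that span. If a further step of this class is in question, the class's rule gives that step's barrier in the SMD model of acetonitrile as the one in the conductor-like model of acetonitrile plus 0.7 kcal/mol, plus or minus 0.4 kcal/mol, the span's greatest distance from the median; such a margin leaves each model's own error aside; with 0.4 kcal/mol of margin on 0.7 kcal/mol, eight cases of ten share the sign of the shift, while its size runs from +0.3 kcal/mol to +1.1 kcal/mol. For the step at hand, 23.7 kcal/mol plus 0.7 kcal/mol gives 24.4 kcal/mol; in the SMD model of acetonitrile the calculation finds 24.9 kcal/mol; the gap, 0.5 kcal/mol, lies outside the margin; the barrier in the conductor-like model of acetonitrile, left as it is, lies 1.2 kcal/mol from the value computed in the SMD model of acetonitrile.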